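In the reaction `CC(=O)[N-:2][N+:7](C)=[CH2:4].Fc1ccc([C:9]#[CH:6])cc1>>CC(=O)[N:2]1[N:7](C)[CH2:4][C:9](c2ccc(F)cc2)=[CH:6]1`, an acetyl group sits on N2 and a methyl group on the neighbouring N7, C4 is a methylene carbon, C9 carries a fluorophenyl ring with the fluorine para to C9, and C6 carries one hydrogen. The step drawn here, read from left to right, is a 1,3-dipolar cycloaddition of an azomethine imine to an alkyne.

The left side holds two separate molecules. In `[CH2:4]=[N+:7](C)[N-:2]C(C)=O`, the atoms C4, N7 and N2 form an open chain: N7 bears a formal positive charge and is drawn double to C4, while N2 bears a formal negative charge and is drawn single to N7 and to the carbonyl carbon. The second molecule, `[CH:6]#[C:9]c1ccc(F)cc1`, is a terminal alkyne on the fluorinated benzene ring. The right side holds one molecule, `CC(=O)[N:2]1[CH:6]=[C:9](c2ccc(F)cc2)[CH2:4][N:7]1C`, which has a five-membered ring running through N2, N7, C4, C9 and C6 and carries no formal charges. Two new bonds close that ring: C4-C9 forms between the methylene carbon and the alkyne carbon bearing the ring substituent, and N2-C6 forms between the acetylated nitrogen and the alkyne carbon bearing hydrogen. C4-N7 drops to a single bond. C9-C6, a triple bond in the alkyne, is a double bond in the product, the one double bond of the new ring. None of the drawn bonds is lost outright. In the product, N2 is bonded to three atoms, namely N7, C6 and the carbonyl carbon, and C9 is bonded to C4, C6 and a carbon of the fluorinated benzene ring.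

Both levels are run on one set of geometries, from B3LYP-D3(BJ)/def2-SVP; reaction energies are differences between the separate, relaxed molecules of the two sides; all energies are electronic energies in the gas phase. The reaction energy of this step is -65.8 kcal/mol at B3LYP-D3(BJ)/def2-SVP, -63.6 kcal/mol at ωB97M-V/def2-TZVP: the reaction energy shifts by +2.2 kcal/mol. Within the class, over 137 counted steps, the shift has a median of +1.7 kcal/mol, eight of ten from +0.7 kcal/mol to +2.8 kcal/mol; this step, one of those counted, lies inside that span. As to a further step of the class, the reaction energy at ωB97M-V/def2-TZVP is estimated as the one at B3LYP-D3(BJ)/def2-SVP plus 1.7 kcal/mol; the margin is 1.1 kcal/mol, that span's farthest reach from its median; the margin tells how well the one level can stand in for the other in this class, not how accurate either is. Worked on this step, -65.8 kcal/mol plus 1.7 kcal/mol makes -64.1 kcal/mol; the calculation at ωB97M-V/def2-TZVP has -63.6 kcal/mol; 0.5 kcal/mol apart, inside the margin.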